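In `N/[CH:1]=[C:9](\N)N[CH:6]=[O:2]>>N[C@@H:1]1[O:2][C@H:6]2N[C@:9]21N`, an amino group and a hydrogen sit on C1, while an amino group and a formamide nitrogen sit on C9, at the two ends of the C9-C1 double bond. The steps classed with this one are steps that start from one molecule, taken from a public data set and computed anew; they share one pattern of bonds with it: a carbon-carbon bond forms, a carbon-oxygen bond forms, a carbon-carbon double bond becomes a single bond and a carbon-oxygen double bond becomes a single bond. Of a structure only the changing bonds, and which of them have an atom in common, decide on membership; 9 non-hydrogen atoms is the largest member's size. The reactant is an open-chain formamide: one nitrogen links C9 to the formyl carbon C6, which bears a hydrogen and the doubly bonded oxygen O2. C9-C6 forms and C1-O2 forms in the same step. C9-C1 drops to a single bond, and C6-O2 drops to a single bond. At the saddle point, the reacting atoms C1, C9, C6 and O2 form a ring of four atoms. New in the product `N[C@@H:1]1[O:2][C@H:6]2N[C@@:9]12N` is a fused bicycle: a four-membered ring of C1, O2, C6 and C9 shares the C9-C6 bond with a three-membered ring of C6, C9 and the nitrogen. C1 now bears a hydrogen, an amino group and O2; C6 bears a hydrogen, the ring nitrogen and O2; C9 bears an amino group and the ring nitrogen. On geometries from B3LYP-D3(BJ)/def2-SVP throughout: electronic energies in the gas phase, with barriers from the minimum at the reactant end of the path. This step's barrier is 72.7 kcal/mol at M06-2X/def2-TZVP and 71.0 kcal/mol at ωB97M-V/def2-TZVP: it moves by -1.7 kcal/mol. In its class, 118 steps computed alike, the same change comes to -1.8 kcal/mol in the median and to between -2.7 kcal/mol and -0.7 kcal/mol in eight of ten: this step lies inside that span. What carries over to a next step computed alike is the barrier at M06-2X/def2-TZVP plus the class's median, with an allowance of 1.1 kcal/mol, as an estimate of the barrier at ωB97M-V/def2-TZVP: in the class itself that held for eight of ten or more of the steps. With nothing added this step's barriers at M06-2X/def2-TZVP and at ωB97M-V/def2-TZVP lie 1.7 kcal/mol apart; the class's median added gives a sum of 70.9 kcal/mol, 0.1 kcal/mol away: within the allowance. This step belongs to the 118 steps counted.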